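Let us put the step on the board as drawn: `c1(N)[n+]([O-])c2c([n+](c1C#N)[O-])cc([c:3](c2)[Cl:7])F.[c:5]1([O-:8])ccc(cc1)F>>[n+]1([O-])c2c(cc(F)[c:3](c2)[O:8][c:5]2ccc(F)cc2)[n+]([O-])c(C#N)c1N.[Cl-:7]`. What happens here is an attack of an anion on an aromatic carbon that bears a halogen. The forecaster reasoned that this ring system could take up a great deal of charge. It reasoned that negative charge in the ring could flow into a nitrogen oxide group and on toward the cyano group. The forecaster argued that the fluorine beside C3 would add strong withdrawal at that carbon. The forecaster expected the addition itself to be easy.

Before we follow that thought to the two bonds, we read the drawing. In the substrate, a six-membered carbon ring carrying chlorine and fluorine is fused to a ring with two nitrogen atoms. Each nitrogen bears an oxygen and a formal positive charge, and that second ring also carries the cyano and amino groups. O8 of the 4-fluorophenoxide has a formal negative charge. Two bonds change as drawn: C3-O8 forms and C3-Cl7 breaks.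

The forecaster judged the 4-fluorophenoxide to be a moderately stabilized, delocalized anion and no aggressive nucleophile. It concluded that the new carbon-oxygen bond would have to be fairly well developed at the transition state. The forecaster expected the carbon-chlorine bond to be only moderately stretched there. It reasoned that the ring would absorb the charge, so that the chloride would have no need to depart early. For the energy, the forecaster expected some binding between the partners to be lost when the phenoxide turned to attack. It reasoned that the charge would stay delocalized at the saddle point in the gas phase. The forecaster judged that these two effects would partly offset each other, and it guessed a figure for the barrier.

Now we turn to the calculation. OrbMol v2 (a neural network potential) yielded both geometries and energies. The measure is gas-phase electronic energy, from the partners' complex.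

Take the carbon-chlorine bond. The calculation yields C3-Cl7 of length 1.73 Å at the path's start and C3-Cl7 measuring 1.74 Å in the transition structure. The guess of 1.95 Å for C3-Cl7 lay 0.21 Å too long.

On the oxygen side we read C3-O8 measuring 2.01 Å at the transition state. The guess of 1.90 Å for C3-O8 came out 0.11 Å too short. For comparison, the optimised structure shows C3-O8 at 1.37 Å in the path's last minimum.

What do the bond orders say? GFN2-xTB supplied both the charges and the Wiberg bond orders. The saddle point carries a bond order of 0.29 for C3-O8 at the saddle, a bond order of 0.98 for C3-Cl7 and a bond order of 1.27 for C5-O8. Between the partners, the substrate has taken up electron density at the transition state, and the 4-fluorophenoxide has given up electron density at the transition state.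

That leaves the energies. On the board goes a reaction energy that comes to -18.4 kcal/mol from the first minimum to the last, the products staying together as one complex. Beside it we write a 13.1 kcal/mol barrier. The blind guess of 11.0 kcal/mol for the barrier was 2.1 kcal/mol too low. One conformer and arrangement of the partners was followed, and a lower one is not ruled out. The potential approximates ωB97M-V/def2-TZVPD. The energy of the saddle point was lowered by three tenths of a kcal/mol, a shift fitted to DFT on similar steps.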